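`Br[C:5]#[N+:8][O-:7].C[C:6](c1cc(F)cc(F)c1)=[CH2:1]`

The ring of five atoms in which the bonds change runs C5, N8, O7, C1, C6, and the drawing shows how it comes about: `Br[C:5]#[N+:8][O-:7].C[C:6](c1cc(F)cc(F)c1)=[CH2:1]>>C[C@@:6]1(c2cc(F)cc(F)c2)[C:5](Br)=[N:8][O:7][CH2:1]1`. As drawn, from left to right, this step is a 1,3-dipolar cycloaddition of a nitrile oxide to an alkene.

Reading the structures: C5 carries the bromine and is bonded to N8, and N8 carries O7. In the alkene, C6 holds a methyl group and a phenyl ring with two fluorines, and C1 is the bare methylene end. C5-C6 forms and O7-C1 forms, so the two molecules become one ring. C6-C1 drops to a single bond. C5-N8 is drawn triple on the left and double on the right. The bromine stays on C5, and C6 ends up with four carbon neighbours.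

How high is the barrier of this step? And what does "the barrier" mean, when one saddle point can be quoted as several numbers, all correct? Which kind of energy, which level, which medium?

Fix the reference now. What follows is electronic energy at ωB97M-V/def2-TZVP on geometries from B3LYP-D3(BJ)/def2-SVP in the gas phase, with each barrier counted from the separated molecules, wherever nothing else is named. My home number for this step is a barrier that comes to 10.6 kcal/mol in electronic energy above the separated molecules at ωB97M-V/def2-TZVP//B3LYP-D3(BJ)/def2-SVP in the gas phase.

Now walk through the kinds of energy on this same saddle point. With zero-point energy in, the step shows a barrier that comes to 11.3 kcal/mol in electronic energy with zero-point energy above the separated molecules at ωB97M-V/def2-TZVP//B3LYP-D3(BJ)/def2-SVP in the gas phase. The enthalpy of activation is the enthalpy of the saddle point minus the enthalpy of the separated molecules, thermal terms included. As enthalpy, the step has a barrier that comes to 10.5 kcal/mol in enthalpy above the separated molecules at ωB97M-V/def2-TZVP//B3LYP-D3(BJ)/def2-SVP in the gas phase. Free energy comes next, and the harmonic treatment gives a barrier that comes to 23.9 kcal/mol in free energy (harmonic, 1 atm) above the separated molecules at ωB97M-V/def2-TZVP//B3LYP-D3(BJ)/def2-SVP in the gas phase. Then the low modes: the Grimme treatment gives a barrier that comes to 24.2 kcal/mol in free energy (low modes after Grimme, 1 atm) above the separated molecules at ωB97M-V/def2-TZVP//B3LYP-D3(BJ)/def2-SVP in the gas phase. The last variable here is the standard state. With harmonic modes, the other standard state has a barrier that comes to 22.1 kcal/mol in free energy (harmonic, 1 M) above the separated molecules at ωB97M-V/def2-TZVP//B3LYP-D3(BJ)/def2-SVP in the gas phase. With the Grimme low modes, it has a barrier that comes to 22.3 kcal/mol in free energy (low modes after Grimme, 1 M) above the separated molecules at ωB97M-V/def2-TZVP//B3LYP-D3(BJ)/def2-SVP in the gas phase.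

Now go back to bare electronic energy and change the level instead. Level after level on the same structures (the saddle point and the minima on both sides, from B3LYP-D3(BJ)/def2-SVP), the barrier in electronic energy above the separated molecules in the gas phase reads 5.8 kcal/mol at B3LYP-D3(BJ)/def2-SVP, 12.8 kcal/mol at B3LYP/6-31G(d), 6.6 kcal/mol at PBE0-D3(BJ)/def2-SVP, 8.5 kcal/mol at PBE0-D3(BJ)/def2-TZVP and 10.6 kcal/mol at ωB97M-V/def2-TZVP.

Next, each one against the level that made the geometries. Set against B3LYP-D3(BJ)/def2-SVP, B3LYP/6-31G(d)//B3LYP-D3(BJ)/def2-SVP raises the barrier, counted from the separated molecules, by 7.0 kcal/mol; both barriers are in electronic energy in the gas phase. The next comparison keeps the same reference. Set against B3LYP-D3(BJ)/def2-SVP, PBE0-D3(BJ)/def2-SVP//B3LYP-D3(BJ)/def2-SVP moves the barrier, counted from the separated molecules, by 0.8 kcal/mol: the two values count as about the same; both barriers are in electronic energy in the gas phase. And one more against that reference. Set against B3LYP-D3(BJ)/def2-SVP, PBE0-D3(BJ)/def2-TZVP//B3LYP-D3(BJ)/def2-SVP raises the barrier, counted from the separated molecules, by 2.7 kcal/mol; both barriers are in electronic energy in the gas phase.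

Continuum models come last. At B3LYP-D3(BJ)/def2-SVP, in electronic energy, a conductor-like polarizable continuum model of acetonitrile in place of the gas phase raises the barrier, counted from the separated molecules, by 1.8 kcal/mol. The other solvent gets two models. At B3LYP-D3(BJ)/def2-SVP, in electronic energy, a conductor-like polarizable continuum model of toluene in place of the gas phase moves the barrier, counted from the separated molecules, by 1.0 kcal/mol: the two values count as about the same. Then its second model. At B3LYP-D3(BJ)/def2-SVP, in electronic energy, the SMD (solvation model based on density) continuum model of toluene in place of the gas phase raises the barrier, counted from the separated molecules, by 1.1 kcal/mol.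

Where does the step lead? The step has a reaction energy that comes to -39.7 kcal/mol in electronic energy between the minima at the two ends of the path at B3LYP-D3(BJ)/def2-SVP in the gas phase. The same step has a reaction energy that comes to -49.4 kcal/mol in electronic energy between the minima at the two ends of the path at ωB97M-V/def2-TZVP//B3LYP-D3(BJ)/def2-SVP in the gas phase.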